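How high is the barrier of this step? Hold that question for a moment and turn to the drawing, for the answer starts there.

`[Rh+2:5]<-1<-2<-3<-4(<-[n:3]5ccccc5-c5[cH:1]c(C(=O)NCCC)c6ccccc6n5)(<-[c-]5(C)[c]1(C)[c]4([c]2([c]35C)C)C)[O:4]C(=[O:2])C(C)(C)C>>[Rh+2:5]1<-2<-3<-4<-5(<-[c]6([c]5([c]2([c-]3(C)[c]46C)C)C)C)(<-[O:4]=C(C(C)(C)C)[OH:2])<-[n:3]2ccccc2-c2nc3c(c([c:1]12)C(NCCC)=O)cccc3`

The step is a carbon-hydrogen cleavage at rhodium in which a bound carboxylate takes the hydrogen. Arrows in the drawing mark ligand atoms that lend electrons to the metal, and arrows from neighbouring carbons stand together for one side-on hold. The source of both energies and geometries is OrbMol v2 (a neural network potential).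

What sits on the metal? At the start Rh5 holds pentamethylcyclopentadienyl and pivalate. Look along the pivalate and you find O4 on Rh5, with O2 as the carbonyl oxygen on the same carbon. The remaining ligand is the organic one: a pyridine ring holds Rh5 through N3, and the carbon beside N3 is joined to a quinoline ring. C1 lies on this quinoline, next to the carbon that carries the pyridine, and it bears H1. On the other side of C1 sits a carbon carrying an amide with a propyl chain on its nitrogen. The complex holds a single positive charge, and no counterion was included.

Which atoms move? In the drawing Rh5-C1 and H1-O2 form while C1-H1 breaks. Follow them into the final form: the pyridine stays on Rh5, C1 now sits on Rh5 as well, and a new ring runs through Rh5, N3 and C1. The pivalate has become pivalic acid, with the former H1 on O2, and the acid stays on Rh5 through O4.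

What does the drawing leave open? It gives you connections, and it leaves you to ask about distances, angles and energies. Is the metal far from C1 at the outset? At the start C1 is within reach of Rh5, a contact that is not drawn. How does the metal reach the carbon? Rh5-C1 runs from 2.59 Å through 2.23 Å at the top of the barrier to 2.07 Å. And the hydrogen? C1-H1 is 1.10 Å in the starting form and 1.36 Å at the top of the barrier, and H1-O2 goes from 1.29 Å at the top of the barrier to 0.99 Å in the final form. What happens to the pivalate on the metal? Rh5-O4 is 2.05 Å in the starting form, 2.10 Å at the top of the barrier and 2.17 Å in the final form. How straight is the path of the hydrogen? The angle C1-H1-O2 is 167° at the top of the barrier. What do the angles at the metal look like? The angle O4-Rh5-C1 is 100° at the top of the barrier, and at the top of the barrier the angle N3-Rh5-C1 is 76°, in the final form 78°.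

Now return to your first question. OrbMol v2 approximates ωB97M-V/def2-TZVPD; a small network taught at that level on like steps corrected the electronic energies. The barrier starts from the form with one free carboxylate arm, not from the chelate. Barriers count from the starting minimum, in gas-phase electronic energy. You climb an 8.8 kcal/mol barrier. One initial conformer underlies the barrier. Counted from the start, the final form is 1.8 kcal/mol lower. Zero-point energy is missing from the electronic energies, while a hydrogen moves in this step.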